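What happens to the silicon shift when the 2-methoxyphenyl group on silicon is exchanged for a 3-furyl group?

Let us begin with what stays the same. In both reactions a silicon atom carries two hydrogens and one ring group, and it is bonded to a methylene carbon that bears a cyano group. Here is the reaction of the 3-furyl member: `c1cc([SiH2:5][CH2:6][C:2]#[N:7])co1>>c1cc([SiH2:5][N:7]=[C:2]=[CH2:6])co1`. Read the labels slowly. Si5 starts on C6 and ends on N7, so Si5-N7 forms and Si5-C6 breaks in the same step. The chain ends with two cumulated double bonds, C6-C2 and C2-N7.

Now for the one change. The 3-furyl starting material is `[N:7]#[C:2][CH2:6][SiH2:5]c1ccoc1`, and the 2-methoxyphenyl starting material is `COc1ccccc1[SiH2:5][CH2:6][C:2]#[N:7]`. The 3-furyl ring has five atoms, one of them oxygen. The 2-methoxyphenyl ring has six carbons, with the methoxy group on the carbon next to the one bearing silicon. Either ring sits directly on Si5, the atom at which one bond forms and another breaks.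

That leaves some open questions. How high is each barrier? At each transition state, how far has Si5-C6 come, set against Si5-N7? What charge sits on N7? Where does each reaction end?

Take the barriers to begin with. What follows is electronic energy at ωB97M-V/def2-TZVP on geometries from B3LYP-D3(BJ)/def2-SVP in the gas phase, with each barrier counted from the reactant at its lowest located minimum, wherever nothing else is named. For our exchange of rings, going from the 2-methoxyphenyl member to the 3-furyl member lowers the barrier in electronic energy above the reactant at its lowest located minimum at ωB97M-V/def2-TZVP//B3LYP-D3(BJ)/def2-SVP in the gas phase by 3.2 kcal/mol, from 56.0 kcal/mol to 52.8 kcal/mol.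

Next we look inside the transition states. The bond orders are of Wiberg's kind, in the IAO basis and the charges are IAO charges, at B3LYP-D3(BJ)/def2-SVP. Both bonds at Si5 are the natural place to look, and we can take one member at a time. At the transition state of the 3-furyl member, Si5-C6 is further along than Si5-N7. Turning to the other ring, at the transition state of the 2-methoxyphenyl member, Si5-C6 is further along than Si5-N7.

Now place each saddle point on its path: the transition state is central in both members. Set side by side, the two members are about the same in the share of its change in bond order that Si5-N7 has made, the share of its change in bond order that Si5-C6 has made, the charge on Si5 and the charge on C6, all at the transition state.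

N7 is the atom that receives silicon, and there the charge on N7 at the transition state of the 3-furyl member, -0.34 e, is more positive than that at the transition state of the 2-methoxyphenyl member, -0.37 e.

Then we go to the far end of the step, where the reaction energy in electronic energy between the reactant and the product, each at its lowest located minimum at ωB97M-V/def2-TZVP//B3LYP-D3(BJ)/def2-SVP in the gas phase for the 2-methoxyphenyl member, 10.8 kcal/mol, and that for the 3-furyl member, 10.7 kcal/mol, are about the same.

One comparison remains, taken from the geometry calculation itself: the barrier in electronic energy above the reactant at its lowest located minimum at B3LYP-D3(BJ)/def2-SVP in the gas phase for the 3-furyl member, 55.8 kcal/mol, is lower than that for the 2-methoxyphenyl member, 59.2 kcal/mol.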